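Start with what the forecaster could see, and what not. It could see the structures, the bonds that change, the level and the medium; it saw no number of the calculation. You begin in the same place, with the drawing.

Here is the step as drawn: `C=C/[CH:1]=[N+:3](\C)[CH2-:7].CC[C:9]#[CH:2]>>C=C[C@H:1]1[N:3](C)[CH2:7][C:9](CC)=[CH:2]1`. The step drawn here, read from left to right, is a 1,3-dipolar cycloaddition of an azomethine ylide to an alkyne. Partner A is `C=C/[CH:1]=[N+:3](/[CH2-:7])C`, which bears C1, N3 and C7, and partner B is `[CH:2]#[C:9]CC`, which bears C2 and C9.

What can you read off? C1 carries a vinyl group and a hydrogen, and C7 is a bare methylene end with the formal negative charge. N3 stands between them and carries a methyl group and the formal positive charge. On partner B, C9 carries the ethyl group, and C2 is the terminal carbon with its hydrogen. Two bonds form, C1-C2 and C7-C9, and the product holds a five-membered ring of C1, N3, C7, C9 and C2. C1-N3 drops to a single bond, and C2-C9 is drawn triple on the left and double on the right.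

What would you make of that? The forecaster reasoned that the vinyl group would spread negative charge away from C1 and leave that end the weaker nucleophile. It judged that C7 would be the stronger nucleophile. It thought the ethyl group would make C9 the harder carbon to reach, while C2 would be open. The forecaster expected the electronic factor to outweigh that, so C7-C9 should be the shorter of the two forming bonds at the transition state.

And the position of that transition state? The forecaster expected a strongly exothermic step because two pi bonds would be traded for two sigma bonds. It concluded that the transition state should come early, with both forming bonds still long.

How high should the climb be? The forecaster thought the ylide would be a reactive dipole and the unactivated alkyne a poor partner. It argued that the vinyl conjugation would stabilise the ylide and should lift the barrier relative to a bare parent dipole. It guessed one figure for the barrier and one for each forming bond.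

Now turn to the calculation, and to the saddle point. Take C1-C2 now: the optimised structure has a C1-C2 distance of 2.46 Å at the transition state. The forecast of 2.38 Å for C1-C2 turned out 0.08 Å too short, which counts as a hit. At the other end of the ylide, the computed structure has a C7-C9 distance of 2.39 Å. On this bond, the forecast of 2.24 Å for C7-C9 turned out 0.15 Å too short, which counts as a hit. For scale, the product end offers a C1-C2 distance of 1.51 Å at the product end of the path and a C7-C9 distance of 1.51 Å.

How far have these bonds come? The bond orders are of Wiberg's kind, in the IAO basis and the charges are IAO charges, at B3LYP-D3(BJ)/def2-SVP. The saddle point has C1-C2 with a bond order of 0.21 at the transition state and C7-C9 with a bond order of 0.24. C1-C2 has made 20% of its change in bond order, and C7-C9 has made 23% of its change in bond order. The calculation also reports a synchronicity of 0.93 at the transition state, and C7-C9 and C1-C2 are about equally far along at the transition state. Along the path the bonds change in one stage. The two forming bonds have made 21% of their change in bond order on average at the transition state. The blind forecast that the transition state would be early holds: the transition state is early.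

What of the bonds already present? Inside partner A the saddle point has C1-N3 with a bond order of 1.28 at the transition state and N3-C7 with a bond order of 1.33. Inside partner B it has C2-C9 with a bond order of 2.61. And the charge? Partner A has given up 0.11 e of charge at the transition state, and partner B has taken up 0.11 e of charge at the transition state.

Now the energies. Unless something else is named, barriers are counted from the separated molecules and given in electronic energy, in the gas phase, at ωB97M-V/def2-TZVP//B3LYP-D3(BJ)/def2-SVP. What does it cost to distort each partner? The electronic distortion energy of partner A at B3LYP-D3(BJ)/def2-SVP in the gas phase, 6.0 kcal/mol, and that of partner B, 6.8 kcal/mol, are about the same. Against that cost stands an electronic interaction energy of -13.1 kcal/mol between the two distorted partners at the transition state at B3LYP-D3(BJ)/def2-SVP in the gas phase. Over the whole step the calculation arrives at a -82.8 kcal/mol reaction energy in electronic energy between the separate, relaxed molecules of the two sides at ωB97M-V/def2-TZVP//B3LYP-D3(BJ)/def2-SVP in the gas phase.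

How high is the pass? The calculation gives a 5.9 kcal/mol barrier in electronic energy above the complex of the two partners at ωB97M-V/def2-TZVP//B3LYP-D3(BJ)/def2-SVP in the gas phase. For the same saddle point, the computed energies also yield a 1.4 kcal/mol barrier in electronic energy above the separated molecules at ωB97M-V/def2-TZVP//B3LYP-D3(BJ)/def2-SVP in the gas phase. The blind forecast of 13.0 kcal/mol for the barrier in electronic energy above the separated molecules at ωB97M-V/def2-TZVP//B3LYP-D3(BJ)/def2-SVP in the gas phase turned out 11.6 kcal/mol too high.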